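The reactant `COC[C@:9]1(C)[CH2:8][C:7](=O)[O:1]1` is a four-membered ring built from C9, C8, C7 and O1. C9 bears a methyl group and a methoxymethyl group, C8 is a methylene, and C7 carries the carbonyl oxygen. The ether oxygen of the methoxymethyl group stands two bonds away from C9. The step breaks two ring bonds, C8-C7 and C9-O1. C8-C9 rises to a double bond in `C=C(C)COC`, and O1-C7 rises to a double bond in `O=C=O`.

From these structures the forecaster reasoned that partial positive charge at C9 would be stabilised by the two groups there. The forecaster judged that the barrier should therefore lie somewhat below that of the same ring with no substituents. The forecaster thought the ether oxygen would exert only a small inductive effect. For the reaction energy the forecaster reasoned that opening the ring and forming carbon dioxide would outweigh the exchange of two single bonds for two pi bonds, and it expected a mildly exothermic balance.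

To set numbers beside these structures, what follows is electronic energy at ωB97M-V/def2-TZVP on geometries from B3LYP-D3(BJ)/def2-SVP in the gas phase wherever nothing else is named, with each barrier counted from the reactant at its lowest located minimum. For this saddle point the calculation places a barrier of 38.7 kcal/mol in electronic energy above the reactant at its lowest located minimum at ωB97M-V/def2-TZVP//B3LYP-D3(BJ)/def2-SVP in the gas phase. The blind forecast of 42.0 kcal/mol for the barrier in electronic energy above the reactant at its lowest located minimum at ωB97M-V/def2-TZVP//B3LYP-D3(BJ)/def2-SVP in the gas phase lies 3.3 kcal/mol over the calculated value.

The kinds of energy can now be taken in turn. Adding the zero-point term brings a barrier of 36.1 kcal/mol in electronic energy with zero-point energy above the reactant at its lowest located minimum at ωB97M-V/def2-TZVP//B3LYP-D3(BJ)/def2-SVP in the gas phase. Enthalpy is the next kind, and here the count stands at a barrier of 36.5 kcal/mol in enthalpy above the reactant at its lowest located minimum at ωB97M-V/def2-TZVP//B3LYP-D3(BJ)/def2-SVP in the gas phase. Going from electronic energy to free energy (harmonic, 1 atm) at B3LYP-D3(BJ)/def2-SVP in the gas phase lowers the barrier, counted from the reactant at its lowest located minimum, by 3.2 kcal/mol. That correction leaves a barrier of 35.5 kcal/mol in free energy (harmonic, 1 atm) above the reactant at its lowest located minimum at ωB97M-V/def2-TZVP//B3LYP-D3(BJ)/def2-SVP in the gas phase. The treatment of the low modes is a further choice, and with it the calculation arrives at a barrier of 35.6 kcal/mol in free energy (low modes after Grimme, 1 atm) above the reactant at its lowest located minimum at ωB97M-V/def2-TZVP//B3LYP-D3(BJ)/def2-SVP in the gas phase.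

A standard state is the reference concentration or pressure to which the free energy of each species is referred, and for dissolved species it is a concentration. Referred to that kind of state, the calculation has a barrier of 35.5 kcal/mol in free energy (harmonic, 1 M) above the reactant at its lowest located minimum at ωB97M-V/def2-TZVP//B3LYP-D3(BJ)/def2-SVP in the gas phase. The corresponding figure with the low modes treated as before is a barrier of 35.6 kcal/mol in free energy (low modes after Grimme, 1 M) above the reactant at its lowest located minimum at ωB97M-V/def2-TZVP//B3LYP-D3(BJ)/def2-SVP in the gas phase.

Where the count begins is a separate question. The minimum at the reactant end of the path is a starting point of its own, and from it the calculation has a barrier of 38.7 kcal/mol in electronic energy above the minimum at the reactant end of the path at ωB97M-V/def2-TZVP//B3LYP-D3(BJ)/def2-SVP in the gas phase.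

The far end of the step remains, with the two product molecules apart. Between them and the reactant stands a -4.8 kcal/mol reaction energy in electronic energy between the separate, relaxed molecules of the two sides at ωB97M-V/def2-TZVP//B3LYP-D3(BJ)/def2-SVP in the gas phase. The blind forecast of -10.0 kcal/mol for the reaction energy in electronic energy between the separate, relaxed molecules of the two sides at ωB97M-V/def2-TZVP//B3LYP-D3(BJ)/def2-SVP in the gas phase lies 5.2 kcal/mol under the calculated value.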